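I have this step in front of me: `[C:3](C)(=[CH2:8])c1cc(ccc1C)Nc1[nH]c(=O)n(CCCCOC)c(=O)c1.C1C[CH:6]CCC1>>n1(CCCCOC)c(=O)[nH]c(Nc2cc([C:3]([CH2:8][CH:6]3CCCCC3)C)c(C)cc2)cc1=O`. One bond has to form, C8-C6. No bond breaks as drawn. C8-C3 turns into a single bond. In kind, the step is an attack of a carbon radical on the methylene carbon of a vinyl arene.

Now the neighbours. C8 is the methylene carbon, and it carries two hydrogens. C3 is the other alkene carbon. It carries a methyl group and the aryl ring. That ring has a second methyl group on the carbon next to the one bearing C3. The ring also holds an amino link at another position. C6 belongs to the six-membered ring of the cyclohexyl radical, and it carries one hydrogen and two ring carbons. In the product C6 has gained C8 as a neighbour. The radical carbon there is C3, with the methyl group, the aryl ring and C8 around it.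

I commit to two questions. How close are C6 and C8 in the transition structure? How long is C8-C3 in that same picture?

The computation shows a C8-C6 separation of 2.29 Å at the saddle point, beside a C8-C3 distance of 1.36 Å at the saddle point. I lay the two other pictures next to that one. The reactant side has a C8-C3 distance of 1.33 Å at the start of the path. The product side has C8-C3 at 1.50 Å at the product end of the path, with C8-C6 measuring 1.55 Å in the path's last minimum.

Now I turn to energy. How high is the barrier? I fix the terms: barriers count from the complex of both partners, as gas-phase electronic energy. OrbMol v2 (a neural network potential) yielded energies and geometries. I get a 6.7 kcal/mol barrier. And where does the step finish? I write down a reaction energy of -25.2 kcal/mol, from the first minimum to the last. The start is one located arrangement of the partners, in one conformer, which need not be the lowest. The potential was built to copy ωB97M-V in def2-TZVPD.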